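`Fc1cccc[c:8]1[S@@+:3]([CH2-:4])[CH2:5][CH3:9]`

Note to self: read the drawing before anything else. On S3 sit three different carbons: C4, a methylene carbon with two hydrogens and the formal minus charge; C5, the inner carbon of an ethyl group; and C8, a ring carbon of a phenyl group with fluorine on the ring atom next to C8. S3 itself has the formal plus charge and a drawn configuration. The outer ethyl carbon, C9, is a methyl end, and H9 is one of its three hydrogens; C5 has two hydrogens. The reactant is `[CH2-][S@@+](CC)c1ccccc1F`, and the whole step is `Fc1cccc[c:8]1[S@@+:3]([CH2-:4])[CH2:5][CH3:9]>>Fc1cccc[c:8]1[S:3][CH3:4].[CH2:5]=[CH2:9]`. As drawn, from left to right, this step is an alpha',beta elimination of a free sulfonium ylide over five centres, the ylide carbon taking the beta hydrogen, giving an alkene and a sulfide. Five atoms take part, in the chain C4, S3, C5, C9, H9, with C4 and H9 as its two ends. Three drawn bonds form or break: H9-C4 forms, H9-C9 breaks and C5-S3 breaks. C9-C5 rises to a double bond. New in the sulfide `[CH3:4][S:3][c:8]1ccccc1F` is the third hydrogen on C4, now an uncharged methyl group on S3, and S3 is an uncharged sulfur with two carbon neighbours, C4 and C8. C5 and C9 make up the separate alkene `C=C`, each with two hydrogens. In the steps of this class one molecule passes through the saddle point; either barrier is a height above the reactant at its lowest located minimum; energies, harmonic frequencies and geometries are from B3LYP-D3(BJ)/def2-SVP, the gas ideal, 1 atm, 298.15 K. A free energy of activation holds more than the electronic barrier: the changes in zero-point energy and thermal enthalpy, and the entropy change times minus the temperature. This step's barrier goes from 14.4 kcal/mol in electronic energy to 11.7 kcal/mol in free energy: by -2.7 kcal/mol. A median correction of -1.9 kcal/mol comes from 62 counted steps of the class; the range -2.4 kcal/mol to -1.3 kcal/mol covers four of five; the step told here lies under that range. For a further step of the class: its electronic barrier less 1.9 kcal/mol, margin 0.6 kcal/mol: enough in at least four of five counted steps. For this step the median correction gives 12.5 kcal/mol, the computed barrier 11.7 kcal/mol: a gap of 0.8 kcal/mol, outside the margin. This step's electronic barrier is better taken from ωB97M-V/def2-TZVP, which on the same geometries gives 22.2 kcal/mol.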